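In `CC(C)(C)[C@@H:3]1[CH2:7][O:4][C:5]1=O>>CC(C)(C)[CH:3]=[C:5]=O.[CH2:7]=[O:4]`, C3-C7 and O4-C5 are the bonds that have to break, and C3-C5 and C7-O4 are the bonds that rise to double bonds. No new bond joins two atoms that were apart in the reactant.

As drawn, from left to right, this step is a [2+2] cycloreversion of a beta-lactone to a ketene and a carbonyl compound.

What is the molecule on the left? It is a neutral ring of four atoms, and going round the ring one meets C3, C7, O4 and C5, with C5 joined back to C3. C5 is the carbonyl carbon of the lactone and bears a double-bonded oxygen outside the ring. O4 is the ring oxygen, singly bonded to C7 and to C5. C7 is a methylene carbon with two hydrogens.

What sits on the remaining ring atom? C3 bears one hydrogen and a tert-butyl group, and it is the one stereocentre drawn in the reactant. The tert-butyl group is attached through its central carbon, and none of its bonds appears among those that change. The carbonyl oxygen on C5 also keeps its place on that atom.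

Where does the ring come apart? Four bonds make up the ring, and the two that break share no atom. The two bonds that stay, C3-C5 and C7-O4, also share no atom. One molecule on the left therefore gives two neutral molecules on the right, one holding C3 and C5, the other holding C7 and O4.

What is new in those two molecules? In `CC(C)(C)[CH:3]=[C:5]=O`, C5 bears two double bonds, one to C3 and one to the oxygen, and C3 bears its hydrogen and the tert-butyl group and is a stereocentre no longer. In `[CH2:7]=[O:4]`, O4 is a carbonyl oxygen, and C7 bears its two hydrogens.

Counted from the reactant at its lowest located minimum; in this class one molecule passes through the saddle point; all at B3LYP-D3(BJ)/def2-SVP, geometries and harmonic frequencies too, as an ideal gas at 298.15 K and 1 atm.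

Added here are the changes in zero-point energy and thermal enthalpy and the entropy term, which is minus the temperature times the change in entropy.

This reaction's barrier: 57.4 kcal/mol in electronic energy, 52.8 kcal/mol in free energy; the correction is -4.6 kcal/mol.

The entropy term alone comes to -1.6 kcal/mol: a single molecule keeps its translation and nearly all its rotation on the way to the saddle point.

Four in five of 166 counted reactions of the class show a correction from -4.2 kcal/mol to -2.7 kcal/mol, median -3.4 kcal/mol; here it lies under that range.

Among these reactions a correction of -3.4 kcal/mol brought the electronic barrier to the one in free energy, within a margin of 0.8 kcal/mol, in at least four cases in five.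

What the median correction gives here, 54.0 kcal/mol, misses the computed 52.8 kcal/mol by 1.2 kcal/mol: outside the margin.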